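The bonds to be made in `COC[N:1]=[N+:9]=[N-:7].C[C:4]#[C:3]C(F)F>>COC[n:1]1[n:9][n:7][c:3](C(F)F)[c:4]1C` are N1-C4 and N7-C3, and the drawing breaks none. The step drawn here, read from left to right, is a 1,3-dipolar cycloaddition of an azide to an alkyne. The azide `COC[N:1]=[N+:9]=[N-:7]` carries a methoxymethyl group on N1, whose methylene carbon links it to the ether oxygen. N1 is bonded to the central N9, which bears the formal positive charge, and N9 to the terminal N7, which bears the formal negative charge. The alkyne `C[C:4]#[C:3]C(F)F` has its triple bond between C4 and C3, and its two ends differ: C4 bears a methyl group and C3 a difluoromethyl group. The product `COC[n:1]1[n:9][n:7][c:3](C(F)F)[c:4]1C` is a triazole, a five-membered ring of N1, N9, N7, C3 and C4. Its new bonds join N1 to the methyl-bearing C4 and the unsubstituted N7 to the difluoromethyl-bearing C3. C4-C3, drawn triple in the alkyne, is now a ring bond. Both barriers are electronic energies in the gas phase, counted from the complex of the two partners, on geometries from B3LYP-D3(BJ)/def2-SVP. The barrier of this step: 25.3 kcal/mol at M06-2X/def2-TZVP; 23.2 kcal/mol at ωB97M-V/def2-TZVP; the move, -2.1 kcal/mol. Computed alike, 93 steps of its class show a median move of -2.4 kcal/mol; the middle eight tenths reach from -2.8 kcal/mol to -1.9 kcal/mol: this step lies inside that span. Take what M06-2X/def2-TZVP gives for the barrier of a next step computed alike, add the class's median, and the result estimates the ωB97M-V/def2-TZVP barrier within an allowance of 0.5 kcal/mol: no fewer than eight of ten counted steps lay within the allowance. With nothing added this step's barrier at M06-2X/def2-TZVP lies 2.1 kcal/mol from the one at ωB97M-V/def2-TZVP; the class's median brings it to 22.9 kcal/mol, which is 0.3 kcal/mol off: within the allowance. The 93 steps counted include this step.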